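`C[Si:6](C)(C)[C@@H:4]1[CH:2]=[CH:1][CH:8]=[C:5]1F>>C[Si:6](C)(C)[C@:5]1(F)[CH:4]=[CH:2][CH:1]=[CH:8]1`

`C[Si:6](C)(C)[C@@H:4]1[CH:2]=[CH:1][CH:8]=[C:5]1c1ccco1>>C[Si:6](C)(C)[C@:5]1(c2ccco2)[CH:4]=[CH:2][CH:1]=[CH:8]1`

Read from left to right, both reactions drawn here are of one class: each is a [1,5]-sigmatropic shift of a silyl group around a cyclopentadiene ring.

Same in both: the fluoro member and the 2-furyl member each start from a five-membered carbon ring with two double bonds and one saturated ring carbon. That saturated carbon is C4, which carries a hydrogen and the trimethylsilyl group, attached through Si6. Going round the ring from C4, the atoms are C2, C1, C8 and C5, with C5 bonded to C4. The bond changes are shared as well: Si6-C5 forms and Si6-C4 breaks. In the ring, C4-C2 rises to a double bond, C8-C1 rises to a double bond, C5-C8 drops to a single bond and C1-C2 drops to a single bond. The one change between the members is the group on C5: a fluorine atom in the fluoro member, a furan ring joined through the carbon next to its oxygen in the 2-furyl member. That group sits directly on the atom that gains the bond to silicon, and next to C4, the atom that loses it. Each product is a cyclopentadiene with a saturated C5 bearing the trimethylsilyl group and the group of its member.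

The level B3LYP-D3(BJ)/def2-SVP and the gas phase apply to every barrier here; one set of geometries, from B3LYP-D3(BJ)/def2-SVP, serves both kinds of energy, and the harmonic frequencies come from there too; a barrier means, for both members, the height above the reactant at its lowest located minimum; gaps of 1.0 kcal/mol or less are left uncalled; a free energy here means 298.15 K and an ideal gas at 1 atm for every molecule.

In electronic energy one finds a barrier of 20.2 kcal/mol for the fluoro member and of 17.4 kcal/mol for the 2-furyl member; the 2-furyl member's is the lower by 2.8 kcal/mol.

The barriers in free energy are 20.7 kcal/mol for the fluoro member and 18.6 kcal/mol for the 2-furyl member: the two lie 2.1 kcal/mol apart, and the 2-furyl member has the lower barrier.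

The fluoro member's barrier moves by +0.5 kcal/mol from electronic energy to free energy, the 2-furyl member's by +1.2 kcal/mol; the gap, the 2-furyl member's barrier less the fluoro member's, goes from -2.8 kcal/mol to -2.1 kcal/mol: a move of 0.7 kcal/mol.

For the 132 pairs counted in this class, which 107 reactions make up, barriers move by 0.5 kcal/mol in the median, gaps by 0.3 kcal/mol, each taken without its sign; in eight of ten pairs the gap moves by 0.6 kcal/mol at most; the order that is called in electronic energy, in 98 pairs, stands in free energy in 93, is turned round in none and is too close to call in 5; this pair is one of those counted.

Where a further pair of the class comes in, take the gap in electronic energy as the estimate of the gap in free energy, usually to within 0.6 kcal/mol; a barrier by itself moves by 0.5 kcal/mol in the median, more than a gap (0.3 kcal/mol) but less than twice as far; these numbers are on the change of the kind of energy alone, not on how true the harmonic treatment is.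

This pair's gap moves by 0.7 kcal/mol, beyond the allowance of 0.6 kcal/mol; and the order stands: the lower barrier is the 2-furyl member's in electronic energy and in free energy.

How often such an estimate holds was counted on some computed cases of the class; for further cases it may hold less often.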